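In the diazo compound `CC(=O)[CH:8]=[N+:4]=[N-:7]` the acetyl group sits on C8, which also carries one hydrogen; N4 stands next to C8, and N7 is the terminal nitrogen. In the alkyne `Clc1ccc(C[C:3]#[CH:6])cc1` the triple bond joins C6, which bears a hydrogen, to C3, which bears a methylene group leading to the chlorophenyl ring. Two new bonds must form, and the product is in each case a ring of five atoms built from C8, N4, N7 and the two alkyne carbons. The two paths start from these two molecules and differ in which alkyne carbon bonds to C8.

On the substituted carbon at carbon path, C8-C3 forms and N7-C6 forms: `CC(=O)[CH:8]=[N+:4]=[N-:7].Clc1ccc(C[C:3]#[CH:6])cc1>>CC(=O)[C@H:8]1[N:4]=[N:7][CH:6]=[C:3]1Cc1ccc(Cl)cc1`. In its product `CC(=O)[C@H:8]1[N:4]=[N:7][CH:6]=[C:3]1Cc1ccc(Cl)cc1`, C8 with its acetyl group is bonded to C3 with its chlorobenzyl arm, and C6 keeps its hydrogen beside N7. On the substituted carbon at nitrogen path, C8-C6 forms and N7-C3 forms: `CC(=O)[CH:8]=[N+:4]=[N-:7].Clc1ccc(C[C:3]#[CH:6])cc1>>CC(=O)[C@H:8]1[N:4]=[N:7][C:3](Cc2ccc(Cl)cc2)=[CH:6]1`. In its product `CC(=O)[C@@H:8]1[CH:6]=[C:3](Cc2ccc(Cl)cc2)[N:7]=[N:4]1`, C8 is bonded to C6, and the chlorobenzyl arm stands on C3 beside N7. In both products C8-N4 drops to a single bond, C3-C6 is drawn as a double bond, and a double bond joins N4 and N7.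

The forecaster reasoned that the acetyl group on C8 would draw electron density out of the dipole. It reasoned that the empty orbital of the dipole would be concentrated on C8 (probably a mistake, as in a diazo ketone that orbital lies more on the nitrogens), and that the filled orbital of the alkyne would have its larger lobe on C6. On that basis, the forecaster thought that pairing C8 with C6 would give the strongest bonding interaction. The forecaster argued that placing the benzylic arm beside N7 would keep it away from the acetyl group. The forecaster expected that the substituted carbon at nitrogen path would have the lower barrier.

Here the level is ωB97M-V/def2-TZVP//B3LYP-D3(BJ)/def2-SVP in the gas phase, energies are told in electronic energy and a barrier is measured from the separated molecules, save where something else is named. The blind forecast that the substituted carbon at nitrogen path would have the lower barrier does not hold: the barrier in electronic energy above the separated molecules at ωB97M-V/def2-TZVP//B3LYP-D3(BJ)/def2-SVP in the gas phase on the substituted carbon at carbon path, 17.0 kcal/mol, and that on the substituted carbon at nitrogen path, 17.4 kcal/mol, are about the same.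

The next question is how the two saddle points are built. In each, the reacting atoms form a ring of five atoms, and the carbonyl group on C8 is s-trans, with its oxygen on the side of its bond to C8 away from the double bond C8-N4. Turning to the geometry, the calculation has lengths of 2.27 Å for C8-C3 and 2.18 Å for N7-C6 at the transition state of the substituted carbon at carbon path. Its rival comes with lengths of 2.20 Å for C8-C6 and 2.26 Å for N7-C3 at the transition state of the substituted carbon at nitrogen path.

For the progress of the new bonds, the bond orders are of Wiberg's kind, in the IAO basis, at B3LYP-D3(BJ)/def2-SVP. C8-C3 has covered 29% of the way to its product bond order at the transition state of the substituted carbon at carbon path, and N7-C6 has covered 29% of the way to its product bond order. At the transition state of the substituted carbon at carbon path, C8-C3 and N7-C6 are about equally far along. On the other side of the fork, C8-C6 has covered 31% of the way to its product bond order at the transition state of the substituted carbon at nitrogen path, and N7-C3 has covered 25% of the way to its product bond order. The transition state is early in both paths.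

Back at the energies, the barrier in electronic energy above the separated molecules at ωB97M-V/def2-TZVP//B3LYP-D3(BJ)/def2-SVP in the gas phase of the substituted carbon at nitrogen path and that of the substituted carbon at carbon path lie 0.4 kcal/mol apart, which counts as about the same. The substituted carbon at carbon path and the substituted carbon at nitrogen path lie too close to name a winner. For the products of the two paths, the reaction energy in electronic energy between the separate, relaxed molecules of the two sides at ωB97M-V/def2-TZVP//B3LYP-D3(BJ)/def2-SVP in the gas phase on the substituted carbon at carbon path, -50.9 kcal/mol, and that on the substituted carbon at nitrogen path, -50.3 kcal/mol, are about the same. Read at the level of the geometries themselves, the barrier in electronic energy above the separated molecules at B3LYP-D3(BJ)/def2-SVP in the gas phase on the substituted carbon at carbon path, 11.6 kcal/mol, is lower than that on the substituted carbon at nitrogen path, 13.7 kcal/mol.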